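`C[S:4]Cc1ccccc1Cl.C[CH:5](C)[Cl:2]`

Start with what sits on the reacting atoms. Sulfur S4 carries a methyl group and a benzyl group, and the ring of that benzyl group has a chlorine on the carbon next to the one bearing the methylene link. Carbon C5 carries two methyl groups, a hydrogen and the chlorine Cl2. Here is the step as drawn: `C[S:4]Cc1ccccc1Cl.C[CH:5](C)[Cl:2]>>C[S@+:4](Cc1ccccc1Cl)[CH:5](C)C.[Cl-:2]`.

The step drawn here, read from left to right, is a bimolecular alkylation of a sulfide by an alkyl halide to a sulfonium salt.

You can read two changes straight off the drawing: S4-C5 forms and C5-Cl2 breaks. On the right, S4 has three carbons attached and a formal positive charge, and Cl2 stands alone as a chloride ion with a negative charge.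

What could you say from these structures alone? The forecaster reasoned that the two methyl groups on C5 should raise the barrier, and it reasoned that the sulfide should be only a moderate nucleophile. From these two points the forecaster inferred a figure for the barrier. The forecaster expected C5-Cl2 to change first because the sulfur would have to come in past those methyl groups. The forecaster thought that the continuum should help the chlorine take on charge. The forecaster expected the transition state to sit near the middle of the path. A single smooth stage with no intermediate would be the shape of the climb.

Now follow the path from the reactant end. Barriers are counted from the complex of the two partners; unless something else is named they are given in electronic energy, in a conductor-like polarizable continuum model of acetonitrile, at B3LYP-D3(BJ)/ma-def2-SVP (with p functions on hydrogen); the geometries were optimised in that medium too. By bond order is meant the Wiberg bond order in the IAO basis.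

Keep your eye on S4-C5 and C5-Cl2: at 2% of the stretch of the path in which the bonds change the electronic energy at B3LYP-D3(BJ)/ma-def2-SVP (with p functions on hydrogen) in a conductor-like polarizable continuum model of acetonitrile is 7.1 kcal/mol above the complex of the two partners, with S4-C5 at 3.11 Å (bond order 0.02), C5-Cl2 at 2.02 Å (0.81).

Where does the transition state lie? The transition state comes at 47% of the stretch of the path in which the bonds change. The blind forecast that the transition state would be central holds: judged by how far the bond changes have come at the transition state, 48% on average (under 40% early, over 60% late), the transition state is central; the per cent of the stretch says where it lies on the way, which is another measure.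

And do the two bonds change together or one after the other? C5-Cl2 reaches half of its change at 36% of the stretch of the path in which the bonds change, and S4-C5 reaches half of its change at 61% of that stretch. Concerning the sequence, the blind forecast that C5-Cl2 would change before S4-C5 along the path holds: along the path S4-C5 lags behind C5-Cl2. For the shape of the profile, the forecast that the path would run in one stage holds: the path has a single stage.

How high is the top of the path? The climb comes out as a 26.9 kcal/mol barrier in electronic energy above the complex of the two partners at ωB97M-V/def2-TZVP//B3LYP-D3(BJ)/ma-def2-SVP (with p functions on hydrogen) in a conductor-like polarizable continuum model of acetonitrile. Beside it stands an 18.4 kcal/mol barrier in electronic energy above the complex of the two partners at B3LYP-D3(BJ)/ma-def2-SVP (with p functions on hydrogen) in a conductor-like polarizable continuum model of acetonitrile. The blind forecast of 26.0 kcal/mol for the barrier in electronic energy above the complex of the two partners at B3LYP-D3(BJ)/ma-def2-SVP (with p functions on hydrogen) in a conductor-like polarizable continuum model of acetonitrile was 7.6 kcal/mol too high.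

Now take S4-C5 and C5-Cl2 again: at 75% of the stretch of the path in which the bonds change the electronic energy at B3LYP-D3(BJ)/ma-def2-SVP (with p functions on hydrogen) in a conductor-like polarizable continuum model of acetonitrile is 13.4 kcal/mol above the complex of the two partners, with S4-C5 at 2.34 Å (bond order 0.61), C5-Cl2 at 2.86 Å (0.09).

The point at 75% of that stretch is not the path's end: its energy stands 18.8 kcal/mol above the minimum at the product end of the path. The calculation then gives a reaction energy in electronic energy between the minima at the two ends of the path at B3LYP-D3(BJ)/ma-def2-SVP (with p functions on hydrogen) in a conductor-like polarizable continuum model of acetonitrile that comes to -5.4 kcal/mol.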